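You have a chain of two neighbouring carbons here, each carrying a group through oxygen or nitrogen, and those groups are what you read off the drawing: `N[O:9][CH2:8][C@H:2](N)[N:3](N)O>>N[O:9][C@H:2](N)[CH2:8][N:3](N)O`. The steps of one class all share one pattern of changing bonds between the same elements; in this step a carbon-nitrogen bond forms, a carbon-oxygen bond forms, a carbon-nitrogen bond breaks and a carbon-oxygen bond breaks; the members are steps that start from one molecule, taken from two public data sets and computed anew. The class takes in which changing bonds share an atom and leaves out all else in a structure; in size the members go up to 10 non-hydrogen atoms.

What sits where in the reactant, `N[O:9][CH2:8][C@H:2](N)[N:3](N)O`? C8 is a methylene carbon, and it carries O9, an oxygen that bears an amino group of its own. C2, its neighbour, is a stereocentre: it bears one hydrogen, an amino group and N3. N3 has three single bonds, to C2, to an amino group and to a hydroxy group. You can see that O9 is bonded to a nitrogen, and that N3 is bonded to a nitrogen and an oxygen. The molecule is an open chain, and none of the four reacting atoms carries a formal charge.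

Which bonds have to change? Two bonds break, C8-O9 and C2-N3. Two bonds form, C8-N3 and C2-O9. At the saddle point, C2, C8, N3 and O9 make up a ring of four atoms. And what is new in the product, `N[O:9][C@H:2](N)[CH2:8][N:3](N)O`? C2 now bears O9 with its amino group, and C8 now bears N3 with its amino and hydroxy groups.

Both barriers are electronic energies in the gas phase, counted from the minimum at the reactant end of the path, on geometries from B3LYP-D3(BJ)/def2-SVP. This step's barrier is 75.9 kcal/mol at B3LYP-D3(BJ)/def2-SVP and 82.9 kcal/mol at ωB97M-V/def2-TZVP: it moves by +7.0 kcal/mol. Over 107 steps of the class, computed alike, that change has a median of +1.4 kcal/mol; its middle eight tenths run from -1.9 kcal/mol to +6.9 kcal/mol: this step lies over the upper end of that span. The class's median move, +1.4 kcal/mol, is smaller than the allowance, so it is the allowance that counts; take the barrier at B3LYP-D3(BJ)/def2-SVP of a next step computed alike and add the median of its class; the barrier at ωB97M-V/def2-TZVP should lie within 5.5 kcal/mol of that: the sum lay that near in eight of ten or more of the steps counted. If nothing is added, this step's barrier at B3LYP-D3(BJ)/def2-SVP is 7.0 kcal/mol off the one at ωB97M-V/def2-TZVP; the class's median added gives a sum of 77.3 kcal/mol, 5.6 kcal/mol away: outside the allowance. This step is one of the 107 steps counted.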